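`C[C@@H:8]1[C:1](=O)[CH:5]=[C:4]1c1ccncc1`

The bond that has to break is C1-C8, and no bond has to be made between atoms that stand apart in the reactant: `C[C@@H:8]1[C:1](=O)[CH:5]=[C:4]1c1ccncc1>>C/[CH:8]=[C:4](\c1ccncc1)[CH:5]=[C:1]=O`. The step drawn here, read from left to right, is an electrocyclic ring opening of a cyclobutenone to a vinylketene. The reactant holds a four-membered carbon ring with a carbonyl group in it. Going round that ring, C1 bears the carbonyl oxygen and is joined to C5 and C8; C5 carries a hydrogen and is double-bonded to C4; C4 bears the pyridine ring and is joined to C8; C8 bears the methyl group and a hydrogen. The product side is an open chain whose carbon skeleton runs C8, C4, C5, C1, with the oxygen on C1. In the reactant C1 and C8 are direct neighbours; in the drawn product they stand at opposite ends of that four-carbon chain. C1-C5 rises to a double bond, so C1 carries two double bonds, one to oxygen and one to C5. C4-C8 rises to a double bond. C5-C4 drops to a single bond. The methyl group stays on C8 and the pyridine ring stays on C4 on both sides of the arrow. The drawing gives the two ends of the step; the path between them is a matter for the calculation.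

The setting, unless another is named: electronic energy, B3LYP-D3(BJ)/def2-SVP, the gas phase; a barrier is measured from the minimum at the reactant end of the path. By bond order is meant the Wiberg bond order in the IAO basis. Following the reaction from the reactant end, the atoms to look at are C1 and C8, the partners in the one bond that breaks. The point at 27% of the stretch of the path in which the bonds change has an electronic energy at B3LYP-D3(BJ)/def2-SVP in the gas phase of 18.3 kcal/mol above the minimum at the reactant end of the path, with 1.85 Å for C1-C8 (bond order 0.72).

Where does the transition state lie? 52% of the stretch of the path in which the bonds change lies before the transition state. Where along the same stretch is the bond between C1 and C8 half changed? C1-C8 is half changed at 48% of that stretch. Is the transition state early, central or late? Judged by how far the bond change has come at the transition state, 56% (under 40% early, over 60% late), the transition state is central; the per cent of the stretch says where it lies on the way, which is another measure. Along the path the bonds change in one stage.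

How high does the saddle point stand? The climb comes out as a barrier of 25.0 kcal/mol at B3LYP-D3(BJ)/def2-SVP in the gas phase, in electronic energy, above the minimum at the reactant end of the path. Beside it stands a barrier of 27.8 kcal/mol at ωB97M-V/def2-TZVP//B3LYP-D3(BJ)/def2-SVP in the gas phase, in electronic energy, above the minimum at the reactant end of the path.

What remains of the bond between C1 and C8 at the close of the stretch in which the bonds change? The point at 100% of the stretch of the path in which the bonds change has an electronic energy at B3LYP-D3(BJ)/def2-SVP in the gas phase of 13.6 kcal/mol above the minimum at the reactant end of the path, with 2.50 Å for C1-C8 (bond order 0.09). The point at 100% of that stretch is not the path's end: its energy stands 12.7 kcal/mol above the minimum at the product end of the path. The calculation finds a reaction energy of 0.9 kcal/mol at B3LYP-D3(BJ)/def2-SVP in the gas phase, in electronic energy, between the minima at the two ends of the path.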